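Student: In this rearrangement of an allyl cyanate, which of the two bonds at the ends of the chain moves first, and how high is the barrier?

Start with the drawing, `FC(F)(F)[C@@H:5]([CH:4]=[CH2:2])[O:1][C:9]#[N:3]`. C5 bears the trifluoromethyl group, a hydrogen, the oxygen O1 and the vinyl group made of C4 and C2. O1 is joined to C9 of the cyanate group, and C9 is triply bonded to the terminal nitrogen N3. In `FC(F)(F)/[CH:5]=[CH:4]/[CH2:2][N:3]=[C:9]=[O:1]` the nitrogen sits on C2, which has become a methylene carbon, and the double bond stands between C5 and C4, next to the trifluoromethyl group. One bond forms, N3-C2. One bond breaks, O1-C5. Around them, C5-C4 rises to a double bond, C4-C2 drops to a single bond, C9-O1 rises to a double bond, and the triple bond N3-C9 is drawn as a double bond in the isocyanate. At the transition state the reacting atoms form a ring of six atoms.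

What would one say from the structures alone? The forecaster reasoned that the trifluoromethyl group on C5 should disfavour any positive charge building up on that carbon. It reasoned that the cleavage at oxygen should therefore hang back, so that N3-C2 would change before O1-C5. The forecaster thought that the stability of the isocyanate would pull the transition state toward the reactant side, so it expected an early one. The forecaster pictured all six bond changes in a single stage through one transition state. For the barrier, the forecaster argued that the linear cyanate would have to bend at some cost, and it expected the trifluoromethyl group to weaken the carbon-oxygen bond somewhat.

Now walk along the computed path. Two conventions come first. On the energies, barriers are counted from the minimum at the reactant end of the path; unless something else is named they are given in electronic energy, in the gas phase, at B3LYP-D3(BJ)/def2-SVP. On the bonds, by bond order is meant the Wiberg bond order in the IAO basis, by charge the IAO charge.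

Look at the distance from the nitrogen to the methylene end, and at the bond from oxygen to C5, where the bond changes start: at 2% of the stretch of the path in which the bonds change the electronic energy at B3LYP-D3(BJ)/def2-SVP in the gas phase is 7.1 kcal/mol above the minimum at the reactant end of the path, with N3-C2 at 2.75 Å (bond order 0.03), O1-C5 at 1.55 Å (0.78).

Where is the top of the path? In the calculation, the transition state lies at 33% of the stretch of the path in which the bonds change. The two end bonds can be located on the same scale: O1-C5 is half changed at 29% of that stretch, whereas N3-C2 is half changed at 60% of that stretch. Concerning the sequence, the blind forecast that N3-C2 would change before O1-C5 along the path does not hold: along the path N3-C2 lags behind O1-C5. The forecast that the transition state would be early holds: judged by how far the bond changes have come, the transition state is early.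

Next look at the same two bonds at the product end, where the nitrogen has reached C2: at 97% of the stretch of the path in which the bonds change the electronic energy at B3LYP-D3(BJ)/def2-SVP in the gas phase is 15.9 kcal/mol below the minimum at the reactant end of the path, with N3-C2 at 1.52 Å (bond order 0.89), O1-C5 at 2.60 Å (0.02). As to the shape of the path between these points, the blind forecast that the path would run in one stage holds: along the path the bonds change in one stage.

That leaves the height. The path itself has a barrier in electronic energy above the minimum at the reactant end of the path at B3LYP-D3(BJ)/def2-SVP in the gas phase that comes to 15.3 kcal/mol. A single-point energy on the same geometries yields a barrier in electronic energy above the minimum at the reactant end of the path at ωB97M-V/def2-TZVP//B3LYP-D3(BJ)/def2-SVP in the gas phase that comes to 20.0 kcal/mol. On the height of the climb, the blind forecast of 24.0 kcal/mol for the barrier in electronic energy above the minimum at the reactant end of the path at B3LYP-D3(BJ)/def2-SVP in the gas phase came out 8.7 kcal/mol too high.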